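Which numbers can be quoted as the barrier of the step `N#Cc1cccc([N:1]2[CH2:8][C:2]2(C#N)C#N)c1>>N#Cc1cccc([N+:1](=[CH2:8])[C-:2](C#N)C#N)c1`, and what separates them?

The reactant holds a three-membered ring of one nitrogen and two carbons. N1 carries a phenyl ring with a cyano group in the meta position, C2 carries two cyano groups, and C8 is a methylene carbon bonded to N1 and C2. On the right of the arrow C2-C8 is lost, N1-C8 gains double-bond character, N1 bears the formal positive charge and C2 the formal negative charge, with both its cyano groups still in place. As drawn, from left to right, this step is a ring opening of an aziridine to an azomethine ylide.

Two things stay open. How high does the saddle point between these two structures stand? And how far apart do the numbers lie that can all be called its barrier, once the kind of energy or the level of theory is changed?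

To begin, what follows is electronic energy at ωB97M-V/def2-TZVP on geometries from B3LYP-D3(BJ)/def2-SVP in the gas phase wherever nothing else is named, with each barrier counted from the reactant at its lowest located minimum. On that convention the ring opening faces a barrier in electronic energy above the reactant at its lowest located minimum at ωB97M-V/def2-TZVP//B3LYP-D3(BJ)/def2-SVP in the gas phase that comes to 33.4 kcal/mol.

The first kind of energy beyond the bare electronic one brings in the vibrations at their zero point. The step then shows a barrier in electronic energy with zero-point energy above the reactant at its lowest located minimum at ωB97M-V/def2-TZVP//B3LYP-D3(BJ)/def2-SVP in the gas phase that comes to 31.9 kcal/mol. The enthalpy of activation is the heat taken up at constant pressure in passing from the reactant to the saddle point, zero-point and thermal energy included. For this step the calculation finds a barrier in enthalpy above the reactant at its lowest located minimum at ωB97M-V/def2-TZVP//B3LYP-D3(BJ)/def2-SVP in the gas phase that comes to 32.0 kcal/mol. Free energy comes next, and with it the step has a barrier in free energy (harmonic, 1 atm) above the reactant at its lowest located minimum at ωB97M-V/def2-TZVP//B3LYP-D3(BJ)/def2-SVP in the gas phase that comes to 31.7 kcal/mol. The low modes can be handled in another way, which yields a barrier in free energy (low modes after Grimme, 1 atm) above the reactant at its lowest located minimum at ωB97M-V/def2-TZVP//B3LYP-D3(BJ)/def2-SVP in the gas phase that comes to 31.8 kcal/mol. The standard state is the last thing to vary. On the harmonic treatment its change yields a barrier in free energy (harmonic, 1 M) above the reactant at its lowest located minimum at ωB97M-V/def2-TZVP//B3LYP-D3(BJ)/def2-SVP in the gas phase that comes to 31.7 kcal/mol. On the treatment of the low modes it yields a barrier in free energy (low modes after Grimme, 1 M) above the reactant at its lowest located minimum at ωB97M-V/def2-TZVP//B3LYP-D3(BJ)/def2-SVP in the gas phase that comes to 31.8 kcal/mol.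

These corrections can also be followed as shifts on the level of the geometries. There, going from electronic energy to electronic energy with zero-point energy at B3LYP-D3(BJ)/def2-SVP in the gas phase lowers the barrier, counted from the reactant at its lowest located minimum, by 1.4 kcal/mol. In the same way, going from electronic energy to enthalpy at B3LYP-D3(BJ)/def2-SVP in the gas phase lowers the barrier, counted from the reactant at its lowest located minimum, by 1.4 kcal/mol. Next, going from electronic energy to free energy (harmonic, 1 atm) at B3LYP-D3(BJ)/def2-SVP in the gas phase lowers the barrier, counted from the reactant at its lowest located minimum, by 1.7 kcal/mol. Then, going from electronic energy to free energy (low modes after Grimme, 1 atm) at B3LYP-D3(BJ)/def2-SVP in the gas phase lowers the barrier, counted from the reactant at its lowest located minimum, by 1.6 kcal/mol.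

Now the kind of energy stays electronic and the geometries stay as they are, while the level of theory changes. With the saddle point and the minima on both sides kept as optimised at B3LYP-D3(BJ)/def2-SVP, the barrier in electronic energy above the reactant at its lowest located minimum in the gas phase comes to 25.2 kcal/mol at B3LYP-D3(BJ)/def2-SVP, 31.6 kcal/mol at ωB97X-D/6-311+G(d,p), 31.1 kcal/mol at ωB97X-D/def2-SVP and 33.4 kcal/mol at ωB97M-V/def2-TZVP. Counted against the level of the geometries, in electronic energy in the gas phase, the change from B3LYP-D3(BJ)/def2-SVP to ωB97X-D/def2-SVP//B3LYP-D3(BJ)/def2-SVP raises the barrier, counted from the reactant at its lowest located minimum, by 5.9 kcal/mol. Beside it, in electronic energy in the gas phase, the change from B3LYP-D3(BJ)/def2-SVP to ωB97X-D/6-311+G(d,p)//B3LYP-D3(BJ)/def2-SVP raises the barrier, counted from the reactant at its lowest located minimum, by 6.5 kcal/mol.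

What remains is where the step leads, to the structure on the right of the arrow. The step has an 8.5 kcal/mol reaction energy in electronic energy between the minima at the two ends of the path at ωB97M-V/def2-TZVP//B3LYP-D3(BJ)/def2-SVP in the gas phase. It shows a 0.3 kcal/mol reaction energy in electronic energy between the minima at the two ends of the path at B3LYP-D3(BJ)/def2-SVP in the gas phase.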